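`O=[N+]([O-])c1cccc(C[C:6]#[CH:3])c1.C[B:9](Cl)[Cl:2]`

The alkyne has a terminal carbon, C3, which carries its hydrogen, and an inner carbon, C6, which is joined through a methylene group to a benzene ring with a nitro group in the meta position. The methylene group separates the ring from C6, so the ring holds none of the reacting atoms. The boron atom B9 carries a methyl group and two chlorine atoms, and Cl2 is the chlorine drawn as moving to C3. The reaction as drawn is `O=[N+]([O-])c1cccc(C[C:6]#[CH:3])c1.C[B:9](Cl)[Cl:2]>>C[B:9](Cl)/[C:6](Cc1cccc([N+](=O)[O-])c1)=[CH:3]\[Cl:2]`. The step drawn here, read from left to right, is a haloboration of an alkyne, boron and the halogen adding to one side over four centres. Two bonds form in the drawing, C6-B9 and C3-Cl2, and one breaks, B9-Cl2. C6-C3 is drawn triple on the left and double on the right. The methyl group and the second chlorine stay on B9 in the drawn product. Boron stands on the inner carbon there, beside the methylene group, and Cl2 stands on the terminal carbon, beside its hydrogen. The drawn changes involve four atoms: C6, C3, B9 and Cl2.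

What follows is electronic energy at B3LYP-D3(BJ)/def2-SVP in the gas phase, with each barrier counted from the complex of the two partners, wherever nothing else is named. Throughout, the bond orders are of Wiberg's kind, in the IAO basis. The three bonds to watch along the path are C6-B9, C3-Cl2 and B9-Cl2. In the calculation, the point at 25% of the stretch of the path in which the bonds change has an electronic energy at B3LYP-D3(BJ)/def2-SVP in the gas phase of 22.1 kcal/mol above the complex of the two partners, with 1.93 Å for C6-B9 (bond order 0.39), 2.59 Å for C3-Cl2 (0.06), 1.88 Å for B9-Cl2 (0.91).

Where does the transition state lie? The transition state is reached at 38% of the stretch of the path in which the bonds change. How high is that saddle point? The calculation gives a 24.7 kcal/mol barrier at B3LYP-D3(BJ)/def2-SVP in the gas phase, in electronic energy, above the complex of the two partners. Beside it stands a 25.8 kcal/mol barrier at ωB97M-V/def2-TZVP//B3LYP-D3(BJ)/def2-SVP in the gas phase, in electronic energy, above the complex of the two partners. How far have the bond changes come at the saddle point? Judged by how far the bond changes have come at the transition state, 41% on average (under 40% early, over 60% late), the transition state is central; the per cent of the stretch says where it lies on the way, which is another measure. Does C6-B9 stand further along there than each of the two bonds at Cl2? At the transition state, C6-B9 is further along than C3-Cl2, and at the transition state, C6-B9 is further along than B9-Cl2.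

Do C3-Cl2 and B9-Cl2 change together or one after the other? Along the path C3-Cl2 and B9-Cl2 change together. At which place on the path has each of these two bonds made half of its change? C3-Cl2 has made half of its change by 48% of the stretch of the path in which the bonds change, and B9-Cl2 has made half of its change by 51% of that stretch. Along the path the bonds change in one stage.

The atoms to look at next are C3 and Cl2, with B9 as the atom that Cl2 is leaving. In the computed path, the point at 50% of the stretch of the path in which the bonds change has an electronic energy at B3LYP-D3(BJ)/def2-SVP in the gas phase of 21.7 kcal/mol above the complex of the two partners, with 1.63 Å for C6-B9 (bond order 0.77), 2.21 Å for C3-Cl2 (0.56), 2.07 Å for B9-Cl2 (0.62). At 50% of that stretch the path is not yet at its end: the energy there lies 30.1 kcal/mol above the minimum at the product end of the path. The step has a -8.4 kcal/mol reaction energy at B3LYP-D3(BJ)/def2-SVP in the gas phase, in electronic energy, between the minima at the two ends of the path.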